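`[Rh+2:4]<-1<-2<-3<-4([O:2]C(C(C)(C)C)=[O:5])(<-[c-]5(C)[c]1([c]4([c]2(C)[c]35C)C)C)<-[n:1]1c(ccc(C(=O)N)c1)-c1oc2c([cH:6]1)ccc(c2)OC>>[Rh+2:4]<-1<-2<-3<-4<-5(<-[c-]6([c]4(C)[c]1([c]3([c]26C)C)C)C)([c:6]1c(oc2cc(OC)ccc12)-c1[n:1]5cc(C(=O)N)cc1)<-[O:2]=C([OH:5])C(C)(C)C`

Begin at the far end of the drawing, at the methoxy group on the benzene ring of a benzofuran. Walk across that ring into the fused furan ring, where O is flanked by a ring-fusion carbon and by the furan carbon that carries a pyridine ring. The other furan carbon next to it is C6, and it bears H6. The pyridine ring has a primary carboxamide on its outer edge, and its nitrogen, N1, lends electrons to the metal, which brings us to Rh4. In the starting complex Rh4 holds pentamethylcyclopentadienyl and pivalate. The carboxylate reaches the metal through O2, and O5 is the carbonyl oxygen on the same carbon, which also carries a tert-butyl group.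

The step is a carbon-hydrogen cleavage at rhodium in which a bound carboxylate takes the hydrogen. In the drawing Rh4-C6 and H6-O5 form while C6-H6 breaks. The new bond completes a ring through Rh4, C6, two ring carbons and N1, and the end form holds pivalic acid on the metal through O2, with the former H6 now on O5. Behind the coordinates and energies stands OrbMol v2, a neural network potential.

The drawing leaves several questions open. How near does C6 already sit to the metal? How far has the hydrogen travelled at the top of the path? Do the nitrogen and the carboxylate stay in place on Rh4? What charge does the whole carry, and from which form does the count begin?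

At the start C6 touches Rh4, though no bond is drawn. Rh4-C6 goes from 2.57 Å through 2.23 Å in the transition structure to 2.04 Å. In the first minimum C6-H6 is 1.08 Å, at the transition state 1.34 Å, and H6-O5 moves from 1.29 Å in the transition structure to 0.99 Å in the second minimum. The angle C6-H6-O5 measures 170° at the saddle point. Meanwhile, Rh4-N1 runs from 2.12 Å through 2.11 Å at the transition state to 2.13 Å, and Rh4-O2 passes from 2.05 Å through 2.09 Å in the transition structure to 2.16 Å. The angle O2-Rh4-C6 is 98° at the transition state, and the angle N1-Rh4-C6 goes from 78° in the transition state to 78° in the second minimum.

Now the energies. OrbMol v2 aims to copy ωB97M-V/def2-TZVPD; a small network taught at this level on similar steps corrected its electronic energies. The complex is a cation with one charge, treated without a counterion. Barriers count from the starting form, in gas-phase electronic energy. The step carries an activation barrier of 11.0 kcal/mol. The barrier belongs to a single initial conformer. The end lies 3.5 kcal/mol below the start. The barrier is counted from the form with one free carboxylate arm, not from the chelate. Electronic energies include no zero-point energy, while a hydrogen moves in this step.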